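Start with the groups on the reacting atoms in `C/[N+:4]([O-:2])=[CH:6]/c1ccccc1F.COC[C:3]#[CH:9]>>COC[C:3]1=[CH:9][O:2][N:4](C)[C@H:6]1c1ccccc1F`. On one side, N4 carries a methyl group and is bonded to O2, and C6 carries one hydrogen and an ortho-fluorophenyl ring. On the other side, C3 carries a methoxymethyl group and C9 is the terminal alkyne carbon with its hydrogen. As drawn, from left to right, this step is a 1,3-dipolar cycloaddition of a nitrone to an alkyne. Two bonds must form: C6-C3 and O2-C9. C6-N4 drops to a single bond, and the triple bond of the alkyne becomes a double bond.

The forecaster reasoned that the aryl-bearing C6 next to the substituted C3 would be the less favoured orientation and would raise the barrier somewhat. The forecaster judged the alkyne nearly unactivated, because the methoxymethyl group should do little to its orbital energies. The forecaster thought the ortho-fluorophenyl ring would stabilise the nitrone slightly. The forecaster reasoned that an alkyne should be somewhat slower than an alkene here, because the in-plane distortion on the way to the transition state should cost more. The forecaster expected the reaction to release energy, since two new single bonds and a ring would replace a carbon-carbon pi bond and the nitrone pi system. The forecaster mistakenly expected less release than for an alkene, because the product would keep a ring with a weak nitrogen-oxygen single bond; in fact an alkene's adduct has that bond too, and addition to an alkyne generally releases more energy. The forecaster reasoned that the remaining double bond would also be less stabilised than the conjugation lost from the aryl nitrone.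

Now for numbers, and first the convention: unless something else is named, an energy here is an electronic energy at ωB97M-V/def2-TZVP on geometries from B3LYP-D3(BJ)/def2-SVP in the gas phase and a barrier is counted from the separated molecules. The calculation lands on a 14.1 kcal/mol barrier at ωB97M-V/def2-TZVP//B3LYP-D3(BJ)/def2-SVP in the gas phase, in electronic energy, above the separated molecules. On the height of that climb, the blind forecast of 17.0 kcal/mol for the barrier in electronic energy above the separated molecules at ωB97M-V/def2-TZVP//B3LYP-D3(BJ)/def2-SVP in the gas phase was 2.9 kcal/mol too high.

A second starting point is the pair sitting together before reaction. There the same saddle point carries a 20.7 kcal/mol barrier at ωB97M-V/def2-TZVP//B3LYP-D3(BJ)/def2-SVP in the gas phase, in electronic energy, above the complex of the two partners. Now take the method used for the geometries. Counted from the complex of the two partners the barrier in electronic energy at B3LYP-D3(BJ)/def2-SVP in the gas phase is 8.5 kcal/mol higher than counted from the separated molecules. The depth of the complex is no sharp number here: in a double-zeta basis close partners borrow each other's basis functions, and that lowers both the complex and the transition state by a few kcal/mol against the separated molecules.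

Next, keep the structures and change the method. One set of structures, the saddle point and the minima on both sides as optimised at B3LYP-D3(BJ)/def2-SVP, gives a barrier in electronic energy above the separated molecules in the gas phase of 9.5 kcal/mol at B3LYP-D3(BJ)/def2-SVP, 14.2 kcal/mol at M06-2X/6-311+G(d,p), 11.0 kcal/mol at M06-2X/6-31G(d), 16.2 kcal/mol at M06-2X/def2-TZVP and 14.1 kcal/mol at ωB97M-V/def2-TZVP. Set against the geometry's own method, in electronic energy in the gas phase, the change from B3LYP-D3(BJ)/def2-SVP to M06-2X/6-31G(d)//B3LYP-D3(BJ)/def2-SVP raises the barrier, counted from the separated molecules, by 1.5 kcal/mol. The second comparison is of the same kind: in electronic energy in the gas phase, the change from B3LYP-D3(BJ)/def2-SVP to M06-2X/6-311+G(d,p)//B3LYP-D3(BJ)/def2-SVP raises the barrier, counted from the separated molecules, by 4.7 kcal/mol. The third completes the series: in electronic energy in the gas phase, the change from B3LYP-D3(BJ)/def2-SVP to M06-2X/def2-TZVP//B3LYP-D3(BJ)/def2-SVP raises the barrier, counted from the separated molecules, by 6.7 kcal/mol.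

The surrounding medium comes last. Going from the gas phase to a conductor-like polarizable continuum model of toluene at B3LYP-D3(BJ)/def2-SVP, in electronic energy, raises the barrier, counted from the separated molecules, by 1.8 kcal/mol, and going from the gas phase to the SMD (solvation model based on density) continuum model of toluene at B3LYP-D3(BJ)/def2-SVP, in electronic energy, raises the barrier, counted from the separated molecules, by 2.2 kcal/mol. For the second medium, going from the gas phase to a conductor-like polarizable continuum model of acetonitrile at B3LYP-D3(BJ)/def2-SVP, in electronic energy, raises the barrier, counted from the separated molecules, by 3.3 kcal/mol, and going from the gas phase to the SMD (solvation model based on density) continuum model of acetonitrile at B3LYP-D3(BJ)/def2-SVP, in electronic energy, raises the barrier, counted from the separated molecules, by 3.1 kcal/mol.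

The step ends with a -40.7 kcal/mol reaction energy at ωB97M-V/def2-TZVP//B3LYP-D3(BJ)/def2-SVP in the gas phase, in electronic energy, between the minima at the two ends of the path. The geometry's own method shows a -36.7 kcal/mol reaction energy at B3LYP-D3(BJ)/def2-SVP in the gas phase, in electronic energy, between the minima at the two ends of the path. The calculation also finds a -48.2 kcal/mol reaction energy at ωB97M-V/def2-TZVP//B3LYP-D3(BJ)/def2-SVP in the gas phase, in electronic energy, between the separate, relaxed molecules of the two sides. The blind forecast of -31.0 kcal/mol for the reaction energy in electronic energy between the separate, relaxed molecules of the two sides at ωB97M-V/def2-TZVP//B3LYP-D3(BJ)/def2-SVP in the gas phase was 17.2 kcal/mol too high.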